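Bonds to track in `CC(C)C[CH2:5][C:4][O:9]C>>CC(C)C/[CH:5]=[CH:4]/[O:9]C`: H5-C5 breaks and H5-C4 forms. The step drawn here, read from left to right, is a 1,2-shift of hydrogen in a singlet carbene.

Now to read the drawing properly. On the left, C4 has just two neighbours, C5 and O9, and O9 carries the methyl group, which makes a methoxy group on the carbene carbon. C5 is a methylene carbon: it holds H5, a second hydrogen and the branched alkyl chain. On the right, C4 holds the former H5 and O9, C5 holds its remaining hydrogen and the chain, and C5-C4 rises to a double bond. O9-C4 is drawn single on both sides, yet O9 stands directly on the carbon that takes up H5.

Open questions for this step. How long are the two bonds to H5 at the transition state? How far has each one come? What do C5-C4 and O9-C4 look like at that point? Which way does charge run as H5 crosses? How high is the climb, and where does the step end?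

Geometry comes next. The optimised saddle structure has lengths of 1.31 Å for H5-C4 and 1.34 Å for H5-C5 at the transition state. For scale, the two ends of the path have H5-C5 measuring 1.11 Å at the reactant end of the path and H5-C4 measuring 1.09 Å at the product end of the path.

Now for how far the bonds have changed. By bond order is meant the Wiberg bond order in the IAO basis, by charge the IAO charge, at B3LYP-D3(BJ)/def2-SVP. The calculation has a bond order of 0.47 for H5-C4 at the transition state and a bond order of 0.44 for H5-C5. In terms of progress, H5-C4 stands at 49% of its change in bond order, and H5-C5 stands at 52% of its change in bond order. On average the two forming and breaking bonds stand at 50% of their change in bond order, with a synchronicity of 0.97 at the transition state. The two heavy-atom bonds show a bond order of 1.44 for C5-C4 at the transition state and a bond order of 1.19 for O9-C4.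

Where does this structure lie between reactant and product? The transition state is central, and the path has a single stage.

On to the charge question, atom by atom, comparing the two points each time. The migrating atom appears as H5 with a charge of 0.15 e at the reactant end of the path and H5 with a charge of 0.22 e at the transition state. The carbon giving it up appears as C5 with a charge of -0.28 e at the reactant end of the path and C5 with a charge of -0.17 e at the transition state. The carbon taking it up appears as C4 with a charge of -0.01 e at the reactant end of the path and C4 with a charge of -0.11 e at the transition state.

That leaves the energies. Unless something else is named, an energy here is an electronic energy at ωB97M-V/def2-TZVP on geometries from B3LYP-D3(BJ)/def2-SVP in the gas phase, and a barrier is counted from the minimum at the reactant end of the path. How high is the climb? The calculation puts it at a 20.3 kcal/mol barrier in electronic energy above the minimum at the reactant end of the path at ωB97M-V/def2-TZVP//B3LYP-D3(BJ)/def2-SVP in the gas phase. And where does the step end? It ends with a -48.3 kcal/mol reaction energy in electronic energy between the minima at the two ends of the path at ωB97M-V/def2-TZVP//B3LYP-D3(BJ)/def2-SVP in the gas phase.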